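In `C[C:3](=[O:5])[CH:1]=[C:2]=[O:9].[CH:4]#[CH:8]>>C[c:3]1[o:5][cH:4][cH:8][c:2](=[O:9])[cH:1]1` two bonds have to form, O5-C4 and C2-C8, and no bond has to break outright; every other change is a change of bond order. The partners are the acetylketene `C[C:3](=[O:5])[CH:1]=[C:2]=[O:9]` and acetylene `[CH:4]#[CH:8]`, and the product as drawn is the pyranone `C[c:3]1[cH:1][c:2](=[O:9])[cH:8][cH:4][o:5]1`. Read from its oxygen end, the acetylketene offers a chain of four atoms: O5, C3, C1, C2. O5 is doubly bonded to C3, C3 is singly bonded to C1, and C1 is doubly bonded to C2, which also carries a double bond to O9. The methyl group stands on C3, and the chain's one hydrogen stands on C1. The ends of this chain are O5 and C2, and these two atoms take up the new partners. Acetylene offers C4 and C8, joined by a triple bond and each bearing one hydrogen. O5 joins C4 and C2 joins C8. The product's ring has six members: O5, C4, C8, C2, C1 and C3.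

The remaining bonds can be followed around that ring. O5-C3 drops to a single bond, and C1-C2 drops to a single bond. C4-C8 drops to a double bond. C3-C1 rises to a double bond. As drawn, three bond orders are given up and three are repaid: two by the new bonds and one by C3-C1. O5 begins with one neighbour and ends with two, C3 and C4, as the ring oxygen. C2 begins with two neighbours and ends with three: C1, C8 and O9. C2-O9 is drawn double on both sides, and O9 stands outside the ring as the carbonyl oxygen. The hydrogens on C1, C4 and C8 and the methyl group on C3 all remain on their atoms, and neither side of the drawn reaction bears a formal charge. What remains to be asked is the height of the barrier for this change.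

Energies are electronic, at B3LYP-D3(BJ)/def2-SVP; the barrier is counted from the complex of the two partners; each number in a solvent rests on single points at the gas-phase geometries and is set against the gas phase; 0.5 kcal/mol or less counts as about the same. For joining O5 to C4 and C2 to C8, the calculation gives a barrier of 20.0 kcal/mol in the gas phase. Acetonitrile raises the barrier by 2.1 kcal/mol in the conductor-like model and raises it by 1.6 kcal/mol in SMD. Toluene raises the barrier by 1.1 kcal/mol in the conductor-like model and raises it by 0.4 kcal/mol in SMD: the second counts as about the same as in the gas phase. Of the two solvents in the conductor-like model, acetonitrile gives the higher barrier, by 1.0 kcal/mol. Charges are IAO charges. The labelled atoms are, as drawn, C1, C2, C3, O5 and O9 of the acetylketene and C4 and C8 of acetylene; at them O5-C4 and C2-C8 form, and O5-C3, C3-C1, C1-C2 and C4-C8 change their bond order, while C2-O9 changes only in its computed order. At the transition state the labelled atoms bear 0.16 e less charge, signs aside, than at the reactant end of the path. Take 100 steps computed alike whose labelled atoms bear over 0.10 e less charge, signs aside, at the transition state: acetonitrile in the conductor-like model lowers the barrier in 30 of them, leaves it about the same in 35 and raises it in 35; this step is among the 35 with the higher barrier; in SMD acetonitrile raises this step's barrier.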